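Start with the groups that you can read off the reacting atoms in the reaction as drawn: `O=[CH:4][CH:5](O)[C-:1]=[NH2+:2]>>O=[CH:4]/[C:1]([NH2:2])=[CH:5]/O`. A carbon-carbon bond forms, a carbon-carbon bond breaks, a carbon-carbon single bond becomes a double bond and a carbon-nitrogen double bond becomes a single bond: this pattern the step shares with the other members of its class, steps that start from one molecule, all from a public data set, all recomputed at one level. For the class it counts which bonds change and which of them share an atom, nothing else in the molecule; no member has more than 9 non-hydrogen atoms.

What does the reactant carry at these atoms? Look at C5: it bears one hydrogen and a hydroxyl group, and its two carbon neighbours are C4 and C1. C4 is the carbon of an aldehyde group, with its oxygen and its hydrogen. And C1? It bears no hydrogen and has a formal negative charge, and it is double-bonded to N2, which bears two hydrogens and a formal positive charge. Which bonds change, and between which atoms? You lose one carbon-carbon bond and make another: C5-C4 breaks and C1-C4 forms, in the same step. At the saddle point C1, C4 and C5 form a three-membered ring, and N2 lies outside it. C1-C5 rises to a double bond, and C1-N2 drops to a single bond. What is new in the product? C1 now bears the aldehyde group and the amino group of N2, and C5 is joined to it by the new double bond.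

In this class one molecule passes through the saddle point; its barriers here are measured from the minimum at the reactant end of the path, at B3LYP-D3(BJ)/def2-SVP, gas phase, on that level's own geometries and harmonic frequencies. The energy that vibrations keep at absolute zero, the zero-point energy, differs between starting point and saddle point: that difference is added to the electronic barrier. With zero-point energy the barrier of this step reads 17.5 kcal/mol, in electronic energy 18.7 kcal/mol: they differ by the correction, -1.2 kcal/mol. 114 of this class's steps give a median correction of -1.7 kcal/mol; their middle four fifths span -2.2 kcal/mol to -1.3 kcal/mol; the step told here lies over that range. An estimate for a further step of the class: its electronic barrier with 1.7 kcal/mol taken off, give or take 0.5 kcal/mol; at least four counted steps in five bear that out. 18.7 kcal/mol less 1.7 kcal/mol leaves 17.0 kcal/mol; computed: 17.5 kcal/mol; the gap, 0.5 kcal/mol, lies inside the margin; the margin is the longer of that range's two sides from the median, so a step beyond the end nearer the median can still lie inside it.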